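Start at the reactant end of the path, and take nothing on trust, the drawing included. The reaction as drawn is `CO[C:8]1=[N:3][C@H:4](OC(F)(F)F)[CH2:9]1>>CO[C:8](/[N:3]=[CH:4]\OC(F)(F)F)=[CH2:9]`. The left-hand structure holds a four-membered ring. Its ring atoms are C8, N3, C4 and C9. Check the ring bonds one at a time: C8 is joined to N3 by a double bond, while N3 to C4, C4 to C9 and C9 to C8 are single bonds. C8 carries the methoxy group. C4 carries one hydrogen and the trifluoromethoxy group. C9 is a methylene carbon.

Now count the right-hand side: no ring remains. The chain runs from C9 through C8 and N3 to C4. C8 still carries the methoxy group, and C4 still carries the trifluoromethoxy group and its hydrogen. C4 has one hydrogen on both sides and C9 has two on both sides, so no hydrogen moves. The drawing demands these changes: C9-C4 breaks, C9-C8 rises to a double bond, N3-C4 rises to a double bond, and C8-N3 drops to a single bond.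

As drawn, from left to right, this step is a four-electron ring opening of a 1-azetine.

The drawing gives no height, no length and no place on the path; those have to come from the calculation. What follows is electronic energy at B3LYP-D3(BJ)/def2-SVP in the gas phase wherever nothing else is named, with each barrier counted from the minimum at the reactant end of the path. By bond order is meant the Wiberg bond order in the IAO basis.

The bond to test is C9-C4. How long is it, and what energy goes with that length? At 5% of the stretch of the path in which the bonds change the electronic energy at B3LYP-D3(BJ)/def2-SVP in the gas phase is 15.8 kcal/mol above the minimum at the reactant end of the path, with C9-C4 at 1.75 Å (bond order 0.90).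

Stay with the same bond: at what place in the stretch does its change reach the midpoint? C9-C4 reaches half of its change at 57% of the stretch of the path in which the bonds change.

And the saddle point, where does it lie? The transition state comes at 63% of that stretch. Judged by how far the bond changes have come, the transition state is central.

How high is that saddle? The calculation gives a 42.4 kcal/mol barrier in electronic energy above the minimum at the reactant end of the path at B3LYP-D3(BJ)/def2-SVP in the gas phase. Beside it stands a 47.5 kcal/mol barrier in electronic energy above the minimum at the reactant end of the path at ωB97M-V/def2-TZVP//B3LYP-D3(BJ)/def2-SVP in the gas phase.

Does any intermediate interrupt the way across? The path runs in one stage.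

Check C9-C4 once more, on the far side of the saddle. What length and what bond order does it show there? At 77% of the stretch of the path in which the bonds change the electronic energy at B3LYP-D3(BJ)/def2-SVP in the gas phase is 40.4 kcal/mol above the minimum at the reactant end of the path, with C9-C4 at 2.34 Å (bond order 0.32). At 77% of that stretch the path is not yet at its end: the energy there lies 38.1 kcal/mol above the minimum at the product end of the path. The step comes out with a 2.3 kcal/mol reaction energy in electronic energy between the minima at the two ends of the path at B3LYP-D3(BJ)/def2-SVP in the gas phase.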